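Start with the groups on the carbons that react in `CC(C)[C:2](C)=[C:1]=O.CO[C:4](C)=[C:5]=O>>CO[C@:4]1(C)[C:1](=O)[C@:2](C)(C(C)C)[C:5]1=O`. The step drawn here, read from left to right, is a [2+2] cycloaddition of two ketenes to a cyclobutane-1,3-dione.

In `C[C:2](=[C:1]=O)C(C)C`, C2 carries a methyl group and an isopropyl group and is double-bonded to C1. C1 is the central carbon of this ketene: it has one other partner, a doubly bonded oxygen. In `CO[C:4](C)=[C:5]=O`, C4 carries a methyl group and a methoxy group, attached through the methoxy oxygen, and is double-bonded to C5. C5 is the central carbon of this second ketene and also bears a doubly bonded oxygen. Each molecule therefore brings one carbon with two substituents and one carbon with an oxygen.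

The pairing runs crosswise. C2-C5 forms between the substituted end of the isopropyl ketene and the central carbon of the methoxy ketene. C1-C4 forms between the central carbon of the isopropyl ketene and the substituted end of the methoxy ketene. In the same step, C2-C1 drops to a single bond and C4-C5 drops to a single bond. The carbon-oxygen double bonds at C1 and C5 are drawn on both sides of the arrow. Every atom of the two ketenes ends up in one molecule.

The product `CO[C@:4]1(C)[C:1](=O)[C@:2](C)(C(C)C)[C:5]1=O` is a four-membered carbon ring in which the ketone carbons C1 and C5 alternate with C2, now bearing its methyl and isopropyl groups, and C4, now bearing its methyl and methoxy groups. Both C2 and C4 are drawn with a set configuration.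

Gas phase, electronic energies, barriers from the separated molecules; the geometries come from B3LYP-D3(BJ)/def2-SVP. This step's barrier is 10.2 kcal/mol at M06-2X/def2-TZVP and 10.4 kcal/mol at ωB97M-V/def2-TZVP: it moves by +0.2 kcal/mol. In its class, 99 steps computed alike, the same change comes to -0.4 kcal/mol in the median and to between -1.3 kcal/mol and +0.2 kcal/mol in eight of ten: this step lies at the upper edge of that span. Between M06-2X/def2-TZVP and ωB97M-V/def2-TZVP the class's median move is small, -0.4 kcal/mol: on a next step of this class computed alike it is the allowance that counts: 0.9 kcal/mol around the barrier at M06-2X/def2-TZVP with the median added, as in eight of ten or more of these steps. For this step too the sum came within the allowance: 9.8 kcal/mol, 0.6 kcal/mol from its barrier at ωB97M-V/def2-TZVP; without the median added the miss is 0.2 kcal/mol; this step is one of the 99 steps counted.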